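The structures as drawn put a methyl group and an amide nitrogen on one reacting carbon and only hydrogens on the other reacting carbons: `[CH:8]#[N+:7][CH2-:5].CC(=O)N[C:6](C)=[CH2:2]>>CC(=O)N[C@@:6]1(C)[CH:8]=[N:7][CH2:5][CH2:2]1`. As drawn, from left to right, this step is a 1,3-dipolar cycloaddition of a nitrile ylide to an alkene.

The nitrile ylide `[CH:8]#[N+:7][CH2-:5]` is a chain of three heavy atoms. At one end, C8 carries one hydrogen and is triply bonded to N7. N7 bears the formal positive charge and has C5 as its other neighbour. C5, at the far end, carries two hydrogens and the formal negative charge. The alkene `[CH2:2]=[C:6](C)NC(C)=O` has C6 doubly bonded to C2. C2 is a methylene end with two hydrogens. C6 is the substituted end: it holds a methyl group and the nitrogen of an acetamide group. That nitrogen carries one hydrogen and an acetyl group, and the acetamide group stays intact throughout the step as drawn.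

Two bonds form between the molecules. C8-C6 joins the end of the ylide with one hydrogen to the substituted end of the alkene, and C5-C2 joins the end of the ylide with two hydrogens to the methylene end of the alkene. C6-C2 drops to a single bond. The triple bond at C8 is drawn as a double bond to N7 in the product, and the formal charges on N7 and C5 are gone. The product `CC(=O)N[C@@:6]1(C)[CH:8]=[N:7][CH2:5][CH2:2]1` holds a new ring of five atoms, C6, C8, N7, C5 and C2, with its one double bond between C8 and N7. C6 now bears the methyl group, the amide nitrogen, C8 and C2, and it is drawn with one defined configuration.

B3LYP-D3(BJ)/def2-SVP, gas phase, for energies, geometries and harmonic frequencies alike; in this class two molecules meet at the saddle point, and both barriers count from the separated molecules. Vibrations keep half a quantum each even at absolute zero: the zero-point energy; its change on the way to the saddle point goes into the barrier. A correction of +1.5 kcal/mol leads from 6.9 kcal/mol in electronic energy to 8.4 kcal/mol with zero-point energy. 104 reactions counted for the class: a median correction of +1.4 kcal/mol, four in five between +1.0 kcal/mol and +1.6 kcal/mol. Among these reactions a correction of +1.4 kcal/mol brought the electronic barrier to the one with zero-point energy, within a margin of 0.4 kcal/mol, in at least four cases in five. 6.9 kcal/mol plus 1.4 kcal/mol makes 8.3 kcal/mol; computed: 8.4 kcal/mol; the gap, 0.1 kcal/mol, lies inside the margin.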